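Start with what sits on the reacting atoms. In `C/[N+:4]([CH2-:9])=[CH:6]\C#N` the positively charged nitrogen N4 carries a methyl group and lies between two carbons: C9, a bare methylene end drawn with the negative charge, and C6, which bears a cyano group. In `CO[C:1](C)=[CH2:2]` the double bond C1-C2 has a methoxy group and a methyl group on C1, while C2 is an unsubstituted methylene end. The product `CO[C@:1]1(C)[C@H:6](C#N)[N:4](C)[CH2:9][CH2:2]1` is a five-membered ring. To reach it, C6-C1 forms and C9-C2 forms, and C1-C2 and N4-C6 each drop to a single bond. The cyano-bearing carbon thus ends up next to the carbon that holds both the methoxy and the methyl group. The located saddle point has the exo shape. Endo and exo go by the alkene's methyl group here, and not by its ether group.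

How high is the climb to that saddle point, and how does the answer depend on what kind of number is quoted? A convention comes before any value: unless something else is named, an energy here is an electronic energy at ωB97M-V/def2-TZVP on geometries from B3LYP-D3(BJ)/def2-SVP in the gas phase, and a barrier is counted from the separated molecules. On that footing the calculation gives a barrier of 8.1 kcal/mol in electronic energy above the separated molecules at ωB97M-V/def2-TZVP//B3LYP-D3(BJ)/def2-SVP in the gas phase.

What happens as the kind of energy is changed step by step? Adding the vibrational ground-state term leads to a barrier of 9.6 kcal/mol in electronic energy with zero-point energy above the separated molecules at ωB97M-V/def2-TZVP//B3LYP-D3(BJ)/def2-SVP in the gas phase. Next in line is a barrier of 9.1 kcal/mol in enthalpy above the separated molecules at ωB97M-V/def2-TZVP//B3LYP-D3(BJ)/def2-SVP in the gas phase. The free energy is another matter: going from electronic energy to free energy (harmonic, 1 atm) at B3LYP-D3(BJ)/def2-SVP in the gas phase raises the barrier, counted from the separated molecules, by 14.4 kcal/mol. With the alternative handling of the soft vibrations the same saddle point shows a barrier of 23.0 kcal/mol in free energy (low modes after Grimme, 1 atm) above the separated molecules at ωB97M-V/def2-TZVP//B3LYP-D3(BJ)/def2-SVP in the gas phase.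

A free energy also needs a reference concentration. For dissolved species the usual standard state is a fixed molar concentration of each species, where the gas convention fixes a pressure.

How does the electronic barrier respond when the same geometries are re-evaluated with other functionals and basis sets? Side by side, on the geometries optimised at B3LYP-D3(BJ)/def2-SVP, the saddle point's and those of the minima on both sides, the barrier in electronic energy above the separated molecules in the gas phase comes to 3.6 kcal/mol at B3LYP-D3(BJ)/def2-SVP, 7.6 kcal/mol at B3LYP-D3(BJ)/def2-TZVP, 5.4 kcal/mol at ωB97X-D/def2-SVP, 9.0 kcal/mol at ωB97X-D/def2-TZVP and 8.1 kcal/mol at ωB97M-V/def2-TZVP. Against the starting level, set against B3LYP-D3(BJ)/def2-SVP, B3LYP-D3(BJ)/def2-TZVP//B3LYP-D3(BJ)/def2-SVP raises the barrier, counted from the separated molecules, by 4.0 kcal/mol, both in electronic energy in the gas phase. Changing the functional alone, set against B3LYP-D3(BJ)/def2-SVP, ωB97X-D/def2-SVP//B3LYP-D3(BJ)/def2-SVP raises the barrier, counted from the separated molecules, by 1.8 kcal/mol, both in electronic energy in the gas phase. Changing both, set against B3LYP-D3(BJ)/def2-SVP, ωB97X-D/def2-TZVP//B3LYP-D3(BJ)/def2-SVP raises the barrier, counted from the separated molecules, by 5.4 kcal/mol, both in electronic energy in the gas phase.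

Which figure belongs to the molar reference? For that convention the computed result is a barrier of 20.6 kcal/mol in free energy (harmonic, 1 M) above the separated molecules at ωB97M-V/def2-TZVP//B3LYP-D3(BJ)/def2-SVP in the gas phase.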